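`C[C@H:4]1[CH:9]=[C:5](c2cc(F)cc(F)c2)[CH2:6][N:1]=[N:7]1`

The reactant is a six-membered ring with two adjacent nitrogen atoms, and few groups sit on it: a methyl group and a hydrogen on C4, one hydrogen on C9, a difluorophenyl group on C5, two hydrogens on C6, while N1 and N7 bear ring bonds alone: `C[C@H:4]1[CH:9]=[C:5](c2cc(F)cc(F)c2)[CH2:6][N:1]=[N:7]1>>C/[CH:4]=[CH:9]/[C:5](c1cc(F)cc(F)c1)=[CH2:6].[N:1]#[N:7]`. As drawn, from left to right, this step is a retro-Diels-Alder loss of dinitrogen from a 3,6-dihydropyridazine to a diene.

The ring runs C4, C9, C5, C6, N1, N7 and back to C4. It holds two double bonds, C9-C5 and N1-N7, and two carbon-nitrogen single bonds, C4-N7 and C6-N1, each joining a ring nitrogen to a saturated carbon. C4 is the one stereocentre of the reactant. C6 is a methylene group, whereas C4 carries the methyl group, and these two carbons are the ones that part from nitrogen. The aryl group lies on neither of them; it sits on C5, which is bonded to both C6 and C9. Its phenyl ring carries two fluorine atoms, both meta to C5, and takes part in none of the bonds that change.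

Two bonds break: C4-N7 and C6-N1. This opens the ring and sets N1 and N7 free as dinitrogen, in which N1-N7 rises to a triple bond. In the remaining carbon chain, C4-C9 rises to a double bond, C5-C6 rises to a double bond, and C9-C5 drops to a single bond. The open-chain diene has lost the stereocentre: C4 now bears the methyl group and one hydrogen on a trans double bond to C9, C5 keeps the aryl group, and C6 ends as a terminal methylene group.

Gas phase, electronic energies, barriers from the reactant at its lowest located minimum; the geometries come from B3LYP-D3(BJ)/def2-SVP. This step's barrier reads 8.8 kcal/mol at B3LYP/def2-SVP and 8.8 kcal/mol at B3LYP-D3(BJ)/def2-SVP, a move by 0.0 kcal/mol. That move has a median of -0.2 kcal/mol in its class (326 steps computed alike) and runs from -0.8 kcal/mol to +0.4 kcal/mol in eight of ten: this step lies inside that span. Between B3LYP/def2-SVP and B3LYP-D3(BJ)/def2-SVP the class's median move is small, -0.2 kcal/mol: on a next step of this class computed alike it is the allowance that counts: 0.6 kcal/mol around the barrier at B3LYP/def2-SVP with the median added, as in eight of ten or more of these steps. Held against this step: the sum, 8.6 kcal/mol, lies 0.2 kcal/mol from the barrier at B3LYP-D3(BJ)/def2-SVP, 8.8 kcal/mol: inside the allowance.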